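In the step `C[N:4]1C[CH:1]1C.O=[C:9]=[O:8]>>C[N:4]1C[CH:1](C)[O:8][C:9]1=O` the bonds to be made are N4-C9 and C1-O8, and the bond to be broken is C1-N4. Its class: steps of two public data sets, computed anew, in which bonds between the same elements form, break and change their order in the same pattern. The ring reactant, `C[CH:1]1C[N:4]1C`, is an aziridine: a three-membered ring of N4, C1 and one methylene carbon. N4 bears a methyl group beside its two ring bonds, and it carries no hydrogen. C1 bears a methyl group and one hydrogen beside its bonds to N4 and to the methylene carbon. The methylene carbon carries two hydrogens, and its two ring bonds stand unchanged on both sides of the reaction as drawn. The other reactant, `O=[C:9]=[O:8]`, is carbon dioxide: its central carbon, C9, has a double bond to O8 and a double bond to a second oxygen. Both reactants are neutral as drawn, and the product carries no formal charge either. C1-N4 breaks, so the three-membered ring opens at the carbon that bears the methyl group. N4-C9 forms, joining the ring nitrogen to the carbon of carbon dioxide. C1-O8 forms, joining the methyl-bearing ring carbon to one oxygen of carbon dioxide. C9-O8 drops to a single bond, while the second oxygen stays doubly bonded to C9. At the saddle point the reacting atoms C1, N4, C9 and O8 form a ring of four atoms. The product, `C[CH:1]1C[N:4](C)[C:9](=O)[O:8]1`, is a cyclic carbamate with a new five-membered ring, an oxazolidinone. In it C9 is a carbonyl carbon bonded to both N4 and O8, and C1 bears O8 in place of N4.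

Geometries from B3LYP-D3(BJ)/def2-SVP; on them electronic energies in the gas phase, barriers from the separated molecules. At B3LYP/def2-SVP this step's barrier is 45.8 kcal/mol, at B3LYP-D3(BJ)/def2-SVP 40.5 kcal/mol: a move by -5.3 kcal/mol. For that change the class's median is -5.4 kcal/mol over 121 steps computed alike; eight of ten lie between -7.3 kcal/mol and -4.1 kcal/mol; this step lies inside that span. The barrier at B3LYP/def2-SVP with the class's median added came within 1.9 kcal/mol of the barrier at B3LYP-D3(BJ)/def2-SVP in eight of ten or more of these steps: allow for as much on a next step of the class. For this step too the sum came within the allowance: 40.4 kcal/mol, 0.1 kcal/mol from its barrier at B3LYP-D3(BJ)/def2-SVP; taken as it is, the barrier at B3LYP/def2-SVP misses that at B3LYP-D3(BJ)/def2-SVP by 5.3 kcal/mol; this step is one of the 121 steps counted.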